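`C[Se:1]C.Clc1ccc([C:7](=[O:5])[O:4][OH:2])cc1`

Two bonds to make, Se1-O2 and H2-O5, and two to break, O2-H2 and O2-O4, all in this drawing: `C[Se:1]C.Clc1ccc([C:7](=[O:5])[O:4][OH:2])cc1>>C[Se:1](C)=[O:2].Clc1ccc([C:7]([OH:5])=[O:4])cc1`.

The step drawn here, read from left to right, is an oxidation of a selenide to the selenoxide by a peracid.

On the left, the selenide is dimethyl selenide: Se1 is bonded to two methyl carbons and nothing else. The peracid has a benzene ring with chlorine para to C7. C7 has a double bond to O5 and a single bond to O4; O4 is bonded to O2, and O2 bears H2. On the right, the selenoxide has Se1 bonded to two methyl groups and, by a double bond, to O2. The other product is a chlorobenzoic acid, with C7 doubly bonded to O4 and singly bonded to O5, and the former H2 on O5. O2 passes from O4 to Se1, and H2 passes from O2 to O5. Se1 has two neighbours on the left and three on the right. O2 has two neighbours on the left, O4 and H2, and one on the right. At C7 the two oxygens swap roles: C7-O5 drops to a single bond, and O4-C7 rises to a double bond.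

Each reaction energy is taken between the separate, relaxed molecules of the two sides; the geometries come from B3LYP-D3(BJ)/def2-SVP and stay the same at both levels; the comparison is of electronic energies in the gas phase. At B3LYP-D3(BJ)/def2-SVP this step's reaction energy is -24.4 kcal/mol; at ωB97M-V/def2-TZVP it is -30.9 kcal/mol, a shift of -6.5 kcal/mol. Within the class, over 36 counted steps, shifts run from -6.0 kcal/mol to -4.1 kcal/mol in eight cases of ten, with a median of -5.4 kcal/mol; this step, one of those counted, lies under that span. With a further step of this class in hand, take 5.4 kcal/mol off its reaction energy at B3LYP-D3(BJ)/def2-SVP to estimate the one at ωB97M-V/def2-TZVP, usually to within 1.3 kcal/mol, that span's farthest reach from its median; it is the shift's spread that the margin measures: how near either level comes to the true value is another matter. Worked on this step, -24.4 kcal/mol less 5.4 kcal/mol makes -29.8 kcal/mol; the value computed at ωB97M-V/def2-TZVP is -30.9 kcal/mol, 1.1 kcal/mol away, inside the margin; a step beyond the span's end nearer the median can still lie inside the margin, which is the span's longer side.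

How often such an estimate holds was counted on some computed cases of the class; for further cases it may hold less often.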